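Take the bonds that have to be made and broken in `CC(=O)[C:3]#[N+:2][S-:4].C[C:8](c1ncco1)=[O:9]>>CC(=O)[C:3]1=[N:2][S:4][C@:8](C)(c2ncco2)[O:9]1`. C3-O9 and S4-C8 are the two that form. No bond vanishes in the drawing, yet two of them change: C3-N2 goes from triple on the left to double on the right, and O9-C8 drops to a single bond.

Trust nothing beyond the drawing yet. It shows a chain of C3, N2 and S4, with a formal positive charge on N2 and a formal negative charge on S4. C3 carries an acetyl group. In the other molecule C8 is a carbonyl carbon with O9 as its oxygen, and it carries a methyl group and a five-membered ring holding one nitrogen and one oxygen. On the right, C3 is bonded to N2, O9 and the acetyl carbon; S4 is bonded to N2 and C8; C8 is bonded to S4, O9, the methyl carbon and the ring carbon. The drawn charges are gone. The right-hand side holds one new five-membered ring beside the old one.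

The step drawn here, read from left to right, is a 1,3-dipolar cycloaddition of a nitrile sulfide to a carbonyl group.

Any number needs its terms made plain: unless something else is named, barriers are counted from the complex of the two partners and given in electronic energy, in the gas phase, at B3LYP-D3(BJ)/def2-SVP. For the bonds, by bond order is meant the Wiberg bond order in the IAO basis, by charge the IAO charge.

Now the atoms themselves. What separates C3 from O9, and S4 from C8, at the opening of the stretch in which the bonds change? In the calculation, the point at 2% of the stretch of the path in which the bonds change has an electronic energy at B3LYP-D3(BJ)/def2-SVP in the gas phase of 4.6 kcal/mol above the complex of the two partners, with 2.41 Å for C3-O9 (bond order 0.05), 3.01 Å for S4-C8 (0.06).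

The path has a single stage.

Where does the transition state lie? On the computed path, the transition state comes at 43% of the stretch of the path in which the bonds change.

How high is that saddle point, and what does a second level say to it? The calculation gives a barrier of 12.4 kcal/mol in electronic energy above the complex of the two partners at B3LYP-D3(BJ)/def2-SVP in the gas phase. Beside it stands a barrier of 14.0 kcal/mol in electronic energy above the complex of the two partners at ωB97M-V/def2-TZVP//B3LYP-D3(BJ)/def2-SVP in the gas phase.

Judged by C3-O9 and S4-C8, does that saddle point count as early or late? Early or late is judged here by the bond orders: on average the two forming bonds have come 33% of their way at the transition state (early under 40%, late over 60%), which makes it early; the place on the way, in per cent of the stretch, is a second measure.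

What lengths and orders do C3-O9 and S4-C8 show where the stretch closes? The computed path says that the point at 100% of the stretch of the path in which the bonds change has an electronic energy at B3LYP-D3(BJ)/def2-SVP in the gas phase of 13.4 kcal/mol below the complex of the two partners, with 1.38 Å for C3-O9 (bond order 1.00), 2.04 Å for S4-C8 (0.81).

The point at 100% of that stretch is not the path's end: its energy stands 3.3 kcal/mol above the minimum at the product end of the path. The step has a reaction energy of -16.7 kcal/mol in electronic energy between the minima at the two ends of the path at B3LYP-D3(BJ)/def2-SVP in the gas phase. For steps of this kind the more reliable ωB97M-V/def2-TZVP puts the reaction energy about 13 kcal/mol lower than B3LYP-D3(BJ)/def2-SVP does, which would make it about -30 kcal/mol for this step.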